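The bonds to name in `c1(cc(ccc1)[C@@H](CC(OC)=O)c1c[nH]c2c1nc(N)n[c:7]2[O-:1])Cl.C([CH2:6][Br:2])=C>>[c:7]1(c2c(nc(N)n1)c(c[nH]2)[C@@H](c1cccc(Cl)c1)CC(=O)OC)[O:1][CH2:6]C=C.[Br-:2]` are O1-C6 and C6-Br2. O1-C6 forms. C6-Br2 breaks. What happens here is a substitution of halide by an aryloxide. Now I read the neighbours. O1 bears the formal negative charge and sits on C7, a ring carbon. That ring has six atoms, two of them nitrogen, with an amino group on the carbon between those nitrogens. It is fused to a five-membered ring. C6 is a methylene carbon carrying Br2 and a vinyl group. On the right side, the negative charge sits on bromide, and O1 is bonded to both C7 and C6.

That leaves four open questions. How long are the two bonds at the saddle point? How much bond order do they carry there? Which partner gives up charge? What is the barrier?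

I begin with the lengths on the two sides, and I take C6-Br2 measuring 1.98 Å at the reactant end and O1-C6 measuring 1.44 Å in the path's last minimum. The saddle point has lengths of 2.00 Å for O1-C6 and 2.54 Å for C6-Br2 in the transition structure. Next, the bond orders. A word on terms: GFN2-xTB yielded both the charges and the Wiberg bond orders. The calculation finds an O1-C6 bond order of 0.33 at the saddle point and a C6-Br2 bond order of 0.42. O1 also holds C7, so I check that bond too. The computed structure has a C7-O1 bond order of 1.33.

Which partner gives electrons? The substrate has given up charge at the saddle point, and the allyl bromide has taken up charge at the transition state.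

Now the height of the step: the zero is the separate molecules, with gas-phase free energy (298 K and 1 atm, low modes after Grimme), except where stated. OrbMol v2 (a neural network potential) yielded both energies and geometries. This step has a barrier of 19.4 kcal/mol. And where does the step finish? It comes out with a 6.6 kcal/mol reaction energy, between the isolated, relaxed molecules of both sides. The barrier comes from one starting conformer. The potential approximates ωB97M-V/def2-TZVPD. In a polar solvent, which stabilises the halide ion, such an alkylation as a rule runs downhill; the uphill reaction energy holds for the gas phase.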